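The forecaster could see the drawn structures and the bonds that change. It could see no number from the calculation. The reaction on the page is `C[c:3]1[cH:6][cH:8]oc(=O)[cH:7]1.CC(=O)[C:1]#[CH:5]>>CC(=O)[C:1]1=[CH:5][C@@H:8]2OC(=O)[C@H:7]1[C:3](C)=[CH:6]2`. The step drawn here, read from left to right, is a Diels-Alder reaction of a 2-pyrone with an alkyne. Partner A is `C[c:3]1[cH:6][cH:8]oc(=O)[cH:7]1`, which bears C3, C6, C7 and C8, and partner B is `[CH:5]#[C:1]C(C)=O`, which bears C1 and C5.

Reading the drawing, partner A is a six-membered ring. Its ring oxygen is joined to C8 and to the lactone carbonyl carbon, and that carbonyl carbon is joined to C7. The methyl group stands on C3. Partner B carries its acetyl group on C1, and C5 is the end of the triple bond that bears a hydrogen. Two bonds form, C7-C1 and C8-C5, so a second ring closes across partner A, and the ring oxygen and the carbonyl carbon end up as a bridge between C7 and C8. C3-C6 rises to a double bond, and C7-C3 and C6-C8 each drop to a single bond. The triple bond C1-C5 ends up as a double bond in the product.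

The forecaster pictured partner A as a four-carbon diene from C7 to C8 and partner B as the two-carbon partner. It reasoned that the ring would have to surrender some delocalization on the way up, and that this would push the barrier above that of a simple open diene. It also judged the triple bond to be moderately reactive. It reasoned that these two costs would set the height of the barrier. The forecaster thought the acetyl group would pull density out of the triple bond and make C5 the electrophilic end. It reasoned, mistakenly, that the ring oxygen would push density toward C8, when that oxygen's donation in fact enriches C6 and C7. On that premise, pairing C8 with C5 should make C8-C5 the more advanced bond. The forecaster expected C7-C1 to stay the longer of the two. The forecaster concluded that long bonds beside one developed bond would make the transition state central.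

Now to the computed structure. The optimised saddle point has a single imaginary frequency of 502i cm-1, and the path runs in one stage. On the acetyl-bearing carbon, the structure has a C7-C1 distance of 2.38 Å at the transition state. The forecast of 2.45 Å for C7-C1 was 0.07 Å too long, which counts as a hit. Across the ring, the saddle point shows a C8-C5 distance of 2.06 Å. The forecast of 2.15 Å for C8-C5 was 0.09 Å too long, which counts as a hit. For scale, the closed product carries a C7-C1 distance of 1.53 Å at the product end of the path and a C8-C5 distance of 1.52 Å.

The charges are IAO charges and the bond orders are of Wiberg's kind, in the IAO basis, at B3LYP-D3(BJ)/def2-SVP. How far have the new bonds come? The saddle point has C7-C1 with a bond order of 0.25 at the transition state and C8-C5 with a bond order of 0.42. C7-C1 stands at 26% of its change in bond order, and C8-C5 stands at 42% of its change in bond order. On average the two forming bonds stand at 34% of their change in bond order. Between the two new bonds the calculation reports a synchronicity of 0.76 at the transition state. The blind forecast that the transition state would be central does not hold: the saddle point is early.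

For the energies, barriers are counted from the complex of the two partners; unless something else is named they are given in electronic energy, in the gas phase, at ωB97M-V/def2-TZVP//B3LYP-D3(BJ)/def2-SVP. On the frontier orbitals, the gap from the HOMO of partner B to the LUMO of partner A at B3LYP-D3(BJ)/def2-SVP, 5.8 eV, is larger than the gap from the HOMO of partner A to the LUMO of partner B at B3LYP-D3(BJ)/def2-SVP, 4.8 eV. Then comes the cost of bending both molecules into shape. The 21.2 kcal/mol of electronic energy to distort partner A, the 11.9 kcal/mol of electronic energy to distort partner B and the electronic interaction energy of -19.1 kcal/mol between them add up to the barrier of 14.0 kcal/mol in electronic energy above the separated molecules at B3LYP-D3(BJ)/def2-SVP in the gas phase. Over the whole step the calculation gives a reaction energy in electronic energy between the minima at the two ends of the path at ωB97M-V/def2-TZVP//B3LYP-D3(BJ)/def2-SVP in the gas phase that comes to -35.5 kcal/mol. The climb itself comes out as a barrier of 26.1 kcal/mol in electronic energy above the complex of the two partners at ωB97M-V/def2-TZVP//B3LYP-D3(BJ)/def2-SVP in the gas phase. The blind forecast of 25.0 kcal/mol for the barrier in electronic energy above the complex of the two partners at ωB97M-V/def2-TZVP//B3LYP-D3(BJ)/def2-SVP in the gas phase was 1.1 kcal/mol too low, which counts as a hit.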